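The first look falls on the drawn step, `C[C:7]#[N+:9][CH2-:1].CC[CH:8]=[C:2](C)C>>CC[C@H:8]1[CH2:1][N:9]=[C:7](C)[C:2]1(C)C`. The forecaster thought at once of a very reactive dipole meeting a plain alkene. As drawn, from left to right, this step is a 1,3-dipolar cycloaddition of a nitrile ylide to an alkene. Partner A is `[CH2-:1][N+:9]#[C:7]C`, which bears C1, C7 and N9, and partner B is `CC[CH:8]=[C:2](C)C`, which bears C2 and C8. In partner A, C7 carries a methyl group and is triple-bonded to N9, which bears the formal positive charge, and C1 is a methylene end with the formal negative charge. In partner B, C2 carries two methyl groups, and C8 carries an ethyl group and a hydrogen. Two bonds form, C1-C8 and C7-C2, while C2-C8 drops to a single bond and C7-N9 drops to a double bond. The product is a five-membered ring. It keeps the methyl group on C7 and both methyl groups on C2, and the ethyl group stands on C8.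

The forecaster reasoned that partner B, with only alkyl groups, would give no polar acceleration. It expected a barrier above that of an activated alkene, though the reactivity of partner A should hold it down. The forecaster argued that joining C7 to C2 would create a quaternary centre at C2, and that this should add to the barrier. The forecaster expected C1, the unsubstituted end, to reach C8 first and come closest. C7-C2 should trail behind as the appreciably longer contact. The forecaster judged partner A high in energy and the step strongly exothermic. An early transition state should result, with both forming bonds still long and the ring far from closed.

The optimised saddle point has a C7-C2 distance of 2.39 Å at the transition state. The forecast of 2.60 Å for C7-C2 was 0.21 Å too long. At the other end of the forming ring stands a C1-C8 distance of 2.53 Å. The forecast of 2.25 Å for C1-C8 was 0.28 Å too short. In the finished ring the same atom pairs show a C7-C2 distance of 1.54 Å at the product end of the path and a C1-C8 distance of 1.55 Å.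

How far have the two bonds come at the saddle point? The charges are IAO charges and the bond orders are of Wiberg's kind, in the IAO basis, at B3LYP-D3(BJ)/def2-SVP. The forming bonds carry a bond order of 0.23 for C7-C2 at the transition state and a bond order of 0.24 for C1-C8. The two forming bonds have made 24% of their change in bond order on average. The blind forecast that the transition state would be early holds: the transition state is early. Along the path the bonds change in one stage, and along the path C1-C8 and C7-C2 change together. At the transition state, C1-C8 and C7-C2 are about equally far along. Of the bonds present in the reactants, the calculation has a bond order of 1.62 for C2-C8 at the transition state and a bond order of 1.43 for C1-N9.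

The electrons of the two partners come next. As for charge flow, partner A has given up 0.09 e of charge at the transition state, and partner B has taken up 0.09 e of charge at the transition state. The separated partner A has the HOMO of partner A at -5.3 eV at B3LYP-D3(BJ)/def2-SVP and the LUMO of partner A at -0.1 eV at B3LYP-D3(BJ)/def2-SVP. The separated partner B has the HOMO of partner B at -6.3 eV at B3LYP-D3(BJ)/def2-SVP and the LUMO of partner B at 0.6 eV at B3LYP-D3(BJ)/def2-SVP. Across the two frontier pairs lie a gap of 6.0 eV from the HOMO of partner A to the LUMO of partner B at B3LYP-D3(BJ)/def2-SVP and a gap of 6.2 eV from the HOMO of partner B to the LUMO of partner A at B3LYP-D3(BJ)/def2-SVP.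

Energies close the account. Unless something else is named, barriers are counted from the separated molecules and given in electronic energy, in the gas phase, at ωB97M-V/def2-TZVP//B3LYP-D3(BJ)/def2-SVP. Over the whole step the calculation gives a -76.9 kcal/mol reaction energy in electronic energy between the separate, relaxed molecules of the two sides at ωB97M-V/def2-TZVP//B3LYP-D3(BJ)/def2-SVP in the gas phase. Reaching the saddle point has its price in distortion. The electronic distortion energy of partner B at B3LYP-D3(BJ)/def2-SVP in the gas phase, 7.3 kcal/mol, is smaller than that of partner A, 11.6 kcal/mol. The 11.6 kcal/mol of electronic energy to distort partner A, the 7.3 kcal/mol of electronic energy to distort partner B and the electronic interaction energy of -11.8 kcal/mol between them add up to the barrier of 7.1 kcal/mol in electronic energy above the separated molecules at B3LYP-D3(BJ)/def2-SVP in the gas phase. The climb to the saddle point comes out as a 9.9 kcal/mol barrier in electronic energy above the separated molecules at ωB97M-V/def2-TZVP//B3LYP-D3(BJ)/def2-SVP in the gas phase. The blind forecast of 14.0 kcal/mol for the barrier in electronic energy above the separated molecules at ωB97M-V/def2-TZVP//B3LYP-D3(BJ)/def2-SVP in the gas phase was 4.1 kcal/mol too high.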